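Look at the groups on the reacting atoms in this reaction: `O=[C:4]=[CH:2]Cl.C[C:8](F)=[C:5]=O>>C[C@@:8]1(F)[C:4](=O)[C@@H:2](Cl)[C:5]1=O`. The step drawn here, read from left to right, is a [2+2] cycloaddition of two ketenes to a cyclobutane-1,3-dione.

What sits on C2? A chlorine and a hydrogen, and C2 is joined by a double bond to C4. What sits on C8? A fluorine and a methyl group, and C8 is joined by a double bond to C5. And C4 and C5? Each carries one oxygen through a double bond and no other group. The two molecules differ at their substituted carbons: `O=[C:4]=[CH:2]Cl` has a hydrogen on C2, whereas `C[C:8](F)=[C:5]=O` has no hydrogen on C8.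

Which atoms join up? The labels tell you. C2 of one molecule meets C5 of the other, and the new bond C2-C5 forms. C4 meets C8, and the new bond C4-C8 forms. So each substituted carbon binds the carbonyl carbon of the other molecule.

What becomes of the double bonds between carbons? C2-C4 drops to a single bond, and C8-C5 drops to a single bond. The carbon-oxygen double bonds on C4 and C5 stand in the product as drawn in the reactants. Every atom of both reactants is still there, with nothing split off.

What is new in the product `C[C@:8]1(F)[C:5](=O)[C@H:2](Cl)[C:4]1=O`? A four-membered ring of carbon atoms, running C8, C4, C2, C5. C2 now bears its chlorine and hydrogen beside two ring bonds, and C8 bears its fluorine and methyl group beside two ring bonds. Both are drawn as stereocentres.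

Gas phase, electronic energies, barriers from the separated molecules; the geometries come from B3LYP-D3(BJ)/def2-SVP. +5.4 kcal/mol: by so much this step's barrier moves from B3LYP-D3(BJ)/def2-SVP, 3.2 kcal/mol, to ωB97M-V/def2-TZVP, 8.6 kcal/mol. The class's own record, 99 steps computed alike: a median move of +4.6 kcal/mol, eight of ten from +3.6 kcal/mol to +5.9 kcal/mol: this step lies inside that span. In eight of ten or more of these steps the class's median, added to the barrier at B3LYP-D3(BJ)/def2-SVP, gave the barrier at ωB97M-V/def2-TZVP to within 1.3 kcal/mol: on a next step of the class computed alike allow for that much. On this step itself 3.2 kcal/mol with the median added gives 7.8 kcal/mol, 0.8 kcal/mol from the 8.6 kcal/mol at ωB97M-V/def2-TZVP: within that allowance.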